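`CC(C)(C)[C:2]1=[CH:8][CH2:1]O[CH2:4]1`

The bonds to look at are H1-H4, C1-H1 and C4-H4, and the reaction that holds them is `CC(C)(C)[C:2]1=[CH:8][CH2:1]O[CH2:4]1>>CC(C)(C)[c:2]1[cH:8][cH:1]o[cH:4]1.[H][H]`. As drawn, from left to right, this step is a loss of dihydrogen from a five-membered ring (a 1,4-elimination across the ring).

The starting material, `CC(C)(C)[C:2]1=[CH:8][CH2:1]O[CH2:4]1`, is a neutral five-membered ring of four carbons and one oxygen. Going round the ring, the atoms are C2, C8, C1, the oxygen, C4, and then C2 again. The one double bond of the ring joins C2 and C8. C2 carries a tert-butyl group, a quaternary carbon with three methyl groups, and it has no hydrogen. C8 carries one hydrogen. C1 and C4 are methylene carbons, each with two hydrogens, and both are bonded to the ring oxygen. The two carbons that give up hydrogen are therefore one atom apart on that side of the ring, and two atoms, C8 and C2, lie between them on the other side. H1 is one of the two hydrogens on C1, and H4 is one of the two on C4. The other hydrogen on each of these carbons stays where it is.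

On the hydrogen side, C1-H1 breaks and C4-H4 breaks, and H1-H4 forms. That new bond makes the small product, dihydrogen, `[H][H]`. The ring keeps all five of its atoms, and no bond to the oxygen is on the list of changes. The tert-butyl group takes no part in any bond change either. Within the carbon chain of the ring, C1-C8 rises to a double bond and C2-C4 rises to a double bond. C8-C2 drops to a single bond. The ring product, `CC(C)(C)[c:2]1[cH:8][cH:1]o[cH:4]1`, is a furan with two carbon-carbon double bonds, and C1 and C4 now bear one hydrogen each.

In this class one molecule passes through the saddle point; level, geometries and harmonic frequencies: B3LYP-D3(BJ)/def2-SVP; an ideal gas, 298.15 K, 1 atm; barriers count from the reactant at its lowest located minimum. Added here are the changes in zero-point energy and thermal enthalpy and the entropy term, which is minus the temperature times the change in entropy. The barrier goes from 51.1 kcal/mol in electronic energy to 47.3 kcal/mol in free energy: by -3.8 kcal/mol. 159 reactions counted for the class: a median correction of -4.1 kcal/mol, four in five between -4.8 kcal/mol and -3.7 kcal/mol; here it lies inside that range. Among these reactions a correction of -4.1 kcal/mol brought the electronic barrier to the one in free energy, within a margin of 0.7 kcal/mol, in at least four cases in five. For this reaction the median correction gives 47.0 kcal/mol, the computed barrier 47.3 kcal/mol: a gap of 0.3 kcal/mol, inside the margin.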